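The question: for the step `CS[C:9](=[S:5])[O:3][CH2:6]/[CH:4]=[CH:1]/c1cccc([N+](=O)[O-])c1>>CS[C:9]([S:5][C@@H:1](c1cccc([N+](=O)[O-])c1)[CH:4]=[CH2:6])=[O:3]`, which bonds change, how far has each come at the transition state, and how high is the barrier?

The ring of atoms in which the bonds change has six members: S5, C9, O3, C6, C4 and C1. In the reactant, C9 is double-bonded to S5 and single-bonded to O3, and it also carries a methylsulfanyl group outside the ring. O3 is bonded to the methylene carbon C6, C6 is bonded to C4, and C4 is double-bonded to C1. C1 bears a benzene ring with a nitro group at the meta position. The step drawn here, read from left to right, is a [3,3] rearrangement of an O-allylic thiono compound to the S-allylic thiolo compound, drawn as one step.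

Reading the two structures side by side, S5-C1 forms and O3-C6 breaks. In the same step, C9-O3 rises to a double bond, S5-C9 drops to a single bond, C6-C4 rises to a double bond and C4-C1 drops to a single bond. Three things remain open. How long are the carbon-oxygen and carbon-sulfur contacts at the saddle point? Does one of them change ahead of the other, or do both keep pace? Where between reactant and product does the saddle point lie?

For the breaking bond and the new one, the calculation has O3-C6 measuring 1.45 Å at the reactant end of the path, then 2.69 Å for S5-C1 and 2.03 Å for O3-C6 at the transition state. The new bond closes with S5-C1 measuring 1.87 Å at the product end of the path. The six ring atoms lie roughly as in the boat form of cyclohexane.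

By bond order is meant the Wiberg bond order in the IAO basis, by charge the IAO charge, at B3LYP-D3(BJ)/def2-SVP. How far has each bond come? O3-C6 has made 64% of its change in bond order at the transition state, and S5-C1 has made 27% of its change in bond order. Along the path S5-C1 lags behind O3-C6. On average the two forming and breaking bonds stand at 46% of their change in bond order at the transition state, and the saddle point is central. The path has a single stage.

What of the bonds that shift between single and double? The carbon chain has a C6-C4 bond order of 1.44 at the transition state and a C4-C1 bond order of 1.46. Around C9, the saddle point has a C9-O3 bond order of 1.48 and an S5-C9 bond order of 1.35. Does O3 take up charge as its bond to C6 stretches? The optimised structures give a charge of -0.30 e on O3 at the reactant end of the path and then a charge of -0.40 e on O3 at the transition state.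

How high is the climb, and where does the step end? The setting, unless another is named: electronic energy with zero-point energy, ωB97M-V/def2-TZVP//B3LYP-D3(BJ)/def2-SVP, the gas phase, with a barrier measured from the reactant at its lowest located minimum. The step has a 29.5 kcal/mol barrier in electronic energy with zero-point energy above the reactant at its lowest located minimum at ωB97M-V/def2-TZVP//B3LYP-D3(BJ)/def2-SVP in the gas phase. Its end point comes at a reaction energy of -11.2 kcal/mol in electronic energy with zero-point energy between the reactant and the product, each at its lowest located minimum at ωB97M-V/def2-TZVP//B3LYP-D3(BJ)/def2-SVP in the gas phase.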